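`C[C:8](C)=[CH:10][N+](=O)[O-].Clc1ccc([C:3](=[O:6])[O:4][OH:2])cc1>>C[C:8]1(C)[C@H:10]([N+](=O)[O-])[O:2]1.Clc1ccc([C:3]([OH:6])=[O:4])cc1`

`C[C:8](C)=[CH:10][N+](=O)[O-].C1CC1[C:3](=[O:6])[O:4][OH:2]>>C[C:8]1(C)[C@@H:10]([N+](=O)[O-])[O:2]1.C1CC1[C:3]([OH:6])=[O:4]`

The two reactions drawn here belong to one class: read from left to right, each is an epoxidation of an alkene by a peracid (the Prilezhaev reaction).

Same in both: the alkene `C[C:8](C)=[CH:10][N+](=O)[O-]`. C8 carries two methyl groups and is double-bonded to C10, which carries one hydrogen and the nitro group. The peroxy chain of the peracid is also the same: C3 is double-bonded to O6 and single-bonded to O4, O4 is bonded to O2, and O2 bears H2.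

The bond changes are shared too. O2 moves over to the alkene: C8-O2 and C10-O2 form, O2-O4 breaks, and C8-C10 drops to a single bond. H2 moves from O2 to O6: O2-H2 breaks and H2-O6 forms. C3-O6 drops to a single bond, and O4-C3 rises to a double bond.

What differs is the group on C3, which makes the peracid `[O:6]=[C:3]([O:4][OH:2])c1ccc(Cl)cc1` in the 4-chlorophenyl member and `[O:6]=[C:3]([O:4][OH:2])C1CC1` in the cyclopropyl member. In the 4-chlorophenyl member, that group is a six-membered carbon ring with chlorine on the carbon opposite the point of attachment. In the cyclopropyl member, it is a three-membered carbon ring. Its position is the same in both: on C3, next to O4 and O6.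

Products: an epoxide with C8, C10 and O2 in the ring, two methyl groups on C8 and the nitro group on C10, plus a carboxylic acid with the former H2 on O6 and each member's group on C3.

All barriers here come from one level, B3LYP-D3(BJ)/def2-SVP, in the gas phase; for either member a barrier is the height above the separated molecules; both kinds of energy rest on the geometries computed at B3LYP-D3(BJ)/def2-SVP, and the harmonic frequencies are computed there too; gaps of 1.0 kcal/mol or less are left uncalled; 298.15 K and 1 atm, ideal gas, are the conditions of the free energies; from two separated molecules a barrier in free energy also counts the free motion that is lost when the two move as one at the saddle point, which the electronic energy leaves out.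

For the 4-chlorophenyl member the barrier in electronic energy is 14.7 kcal/mol, for the cyclopropyl member it is 16.0 kcal/mol; the 4-chlorophenyl member's is the lower by 1.3 kcal/mol.

In free energy, the 4-chlorophenyl member has a barrier of 25.6 kcal/mol and the cyclopropyl member one of 27.0 kcal/mol: the two lie 1.4 kcal/mol apart, and the 4-chlorophenyl member has the lower barrier.

Going from electronic energy to free energy, the barrier of the 4-chlorophenyl member moves by +10.9 kcal/mol, that of the cyclopropyl member by +11.0 kcal/mol; the gap, the cyclopropyl member's barrier less the 4-chlorophenyl member's, goes from +1.3 kcal/mol to +1.4 kcal/mol: a move of 0.1 kcal/mol.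

For the 551 pairs counted in this class, which 404 reactions make up, the same change of the kind of energy moves a barrier by 10.9 kcal/mol in the median and a pair's gap by 0.3 kcal/mol, sizes without sign; eight of ten gaps move by 0.8 kcal/mol or less; of the 390 pairs whose gap is called in electronic energy, the order is kept in free energy by 361, turned round by none and too close to call for 29; this pair is one of those counted.

As for a further pair of this class, what the gap is in electronic energy serves as the estimate in free energy, and 0.8 kcal/mol is what eight of ten keep within; the barriers themselves move at least twice as far: 10.9 kcal/mol in the median against 0.3 kcal/mol; these numbers leave aside how near the harmonic treatment comes to the truth.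

The gap of this pair moves by 0.1 kcal/mol, which lies within the 0.8 kcal/mol of eight in ten; the order of the two holds, with the 4-chlorophenyl member the lower in electronic energy as in free energy.

How often such an estimate holds was counted on some computed cases of the class; for further cases it may hold less often.

Outside that comparison, on the same geometries, ωB97M-V/def2-TZVP gives electronic barriers of 25.8 kcal/mol for the 4-chlorophenyl member and 29.3 kcal/mol for the cyclopropyl member, though it may overshoot there.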